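`CC(c1on[c:2](c1)[NH:4][C:3]([c:1]1[cH:6]nc2n1ccc(c2)Oc1ncnc2c1CNC2)=[O:5])(C)C`

Start with the rings. A five-membered ring and a six-membered ring share a nitrogen and form the core. An ether oxygen runs from the six-membered half of that core to a pyrimidine ring, which is fused to a five-membered ring holding a secondary amine. From C1, on the five-membered half of the core, the carbonyl carbon C3 carries O5 and joins N4, which bears H4 and the isoxazole ring at C2, with a tert-butyl group on the far side of that ring.

`CC(c1on[c:2](c1)[NH:4][C:3]([c:1]1[cH:6]nc2n1ccc(c2)Oc1ncnc2c1CNC2)=[O:5])(C)C`

The moving part is C3-N4, the link between the carbonyl carbon and the amide nitrogen. The motion is a turn around the bond from carbon to nitrogen of an N-aryl amide. A colleague forecast the outcome blind, from the drawing alone. Behind both energies and geometries stands a neural network potential, OrbMol v2.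

The forecaster read the start as the less favoured cis amide, with H4 on the side of O5 and the two ring systems crowded on one side of the axis, which probably forced one ring out of conjugation. The end, with C2 beside O5, looked like the ordinary trans form, where the rings lay far apart, the amide could flatten and the isoxazole ring hydrogen could touch O5 weakly, and it was judged clearly lower. Aryl groups on both sides were taken to add to the gain a simple amide makes in this change. The barrier was traced to breaking the donation of the nitrogen lone pair into the carbonyl, a donation already weakened by the isoxazole pulling on it and by the electron-rich ring on C3 competing with it. Counted from the higher cis start, with strain relieved on twisting, the climb was judged well under the full climb from the trans form. At the transition state the forecaster pictured the lone pair perpendicular to the carbonyl system, the nitrogen pyramidalising, and the axis stretching as it lost its partial double-bond character.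

The potential mimics ωB97M-V with def2-TZVPD. Here is what it gave for this amide. Numbers mean gas-phase electronic energy, counted from the first minimum. The turn meets an 8.5 kcal/mol barrier and a barrier of 12.4 kcal/mol for the way back. The path was traced from one initial conformer. The step ends 3.9 kcal/mol below its start. The side of O5 is held by H4 at the outset and by C2 at the finish. At the top the dihedral angle O5-C3-N4-H4 comes to 66°; it is about 10° at the outset and about 175° at the finish. At the outset the dihedral angle O5-C3-N4-C2 is about -155°, at the top -61°, at the finish about 0°. At the top C3-N4 is 1.45 Å; it is 1.38 Å at the outset and 1.37 Å at the finish. The total of the bond angles around N4 moves from 359° through about 335° at the top to 360°. At the top H4 and C2 straddle the carbonyl plane and lean toward O5. A turn about C2-N4 comes with the motion. At the top the twist about C3-C1 (zero when flat) comes to about 0°; it is about 25° at the outset and about 10° at the finish. C3-C1 is 1.46 Å at the outset, 1.44 Å at the top and 1.46 Å at the finish. Only one of the two ways over the top was calculated.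

Now the forecast's calls, one by one. On the barrier the forecaster offered 11.5 kcal/mol, which is 3.0 kcal/mol too high. The guess of -5.0 kcal/mol for the end minus the start was 1.1 kcal/mol too low. The guess of 1.43 Å for the axis at the transition state was 0.02 Å too short.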